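Notes to self on this pair. Start with the drawing of the 3-furyl case: `c1cc([C:1]([CH:6]=[C:7]=[O:10])=[O:3])co1.C[CH:4]=[O:8]>>C[C@@H:4]1[O:3][C:1](c2ccoc2)=[CH:6][C:7](=[O:10])[O:8]1`. The varied group sits on C1, and here it is the 3-furyl group, a furan ring bound through one of its ring carbons. C1 is itself a reacting atom, bonded to O3 and to C6 in `[O:10]=[C:7]=[CH:6][C:1](=[O:3])c1ccoc1`, and C6 leads on to the ketene carbon C7. The partner in both members is the aldehyde `C[CH:4]=[O:8]`, with C4 and O8 as its carbonyl. O3-C4 forms and C7-O8 forms. C1-C6 rises to a double bond, while O3-C1, C6-C7 and C4-O8 each drop to a single bond. The product `C[C@H]1OC(=O)C=C(c2ccoc2)O1` is drawn with a six-membered ring holding two oxygens.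

The phenoxy member `[O:10]=[C:7]=[CH:6][C:1](=[O:3])Oc1ccccc1` differs in one place: a phenoxy group, bound through its oxygen, stands on C1 in place of the furan ring.

The forecaster reasoned that the 3-furyl group would leave the carbonyl ketone-like and the ketene carbon strongly electrophilic. The forecaster expected the phenoxy oxygen to give that carbonyl ester character and to stabilise the starting ketene. The forecaster concluded that the 3-furyl member would have the lower barrier, and it guessed a size for the gap.

Unless something else is named, an energy here is an electronic energy at ωB97M-V/def2-TZVP on geometries from B3LYP-D3(BJ)/def2-SVP in the gas phase, and a barrier is counted from the separated molecules. The blind forecast that the 3-furyl member would have the lower barrier holds: the barrier in electronic energy above the separated molecules at ωB97M-V/def2-TZVP//B3LYP-D3(BJ)/def2-SVP in the gas phase for the phenoxy member, 3.3 kcal/mol, is higher than that for the 3-furyl member, 2.1 kcal/mol. On the size of the gap, the blind forecast of 2.0 kcal/mol for the gap by which the 3-furyl member would lie below the other, both barriers taken in electronic energy above the separated molecules at ωB97M-V/def2-TZVP//B3LYP-D3(BJ)/def2-SVP in the gas phase, came out 0.8 kcal/mol too large, which counts as a hit. Side by side, the barrier in electronic energy above the separated molecules at ωB97M-V/def2-TZVP//B3LYP-D3(BJ)/def2-SVP in the gas phase of the 3-furyl member lies 1.2 kcal/mol below that of the phenoxy member.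

Now the transition states, one bond at a time. O3 is bonded to C1, the atom that carries the change. The bond to ask about next is O3-C4. O3-C4 at the transition state of the 3-furyl member, 2.32 Å, is longer than that bond at the transition state of the phenoxy member, 2.18 Å. Bond orders are Wiberg bond orders in the IAO basis, at B3LYP-D3(BJ)/def2-SVP. For the progress of this bond, the share of its change in bond order that O3-C4 has made at the transition state of the 3-furyl member, 10%, is smaller than that at the transition state of the phenoxy member, 18%.

The other forming bond is C7-O8, at the ketene end of the chain. C7-O8 at the transition state of the phenoxy member, 1.89 Å, is shorter than that bond at the transition state of the 3-furyl member, 2.13 Å, and the share of its change in bond order that C7-O8 has made at the transition state of the phenoxy member, 36%, is larger than that at the transition state of the 3-furyl member, 18%.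

Now each member on its own. In the phenoxy member, C7-O8 is further along than O3-C4 at the transition state of the phenoxy member, and C7-O8 at the transition state of the phenoxy member, 1.89 Å, is shorter than O3-C4, 2.18 Å. For the 3-furyl member, C7-O8 at the transition state of the 3-furyl member, 2.13 Å, is shorter than O3-C4, 2.32 Å. On position along the path, the transition state is early in both members.

At the product end, the reaction energy in electronic energy between the separate, relaxed molecules of the two sides at ωB97M-V/def2-TZVP//B3LYP-D3(BJ)/def2-SVP in the gas phase for the 3-furyl member, -33.1 kcal/mol, is lower than that for the phenoxy member, -21.1 kcal/mol. For comparison, the barrier in electronic energy above the separated molecules at B3LYP-D3(BJ)/def2-SVP in the gas phase for the 3-furyl member, -3.2 kcal/mol, is lower than that for the phenoxy member, -1.4 kcal/mol.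

Does the O3-C4 distance at the transition state go with the barrier in this pair?

In this pair the lower barrier in electronic energy above the separated molecules at ωB97M-V/def2-TZVP//B3LYP-D3(BJ)/def2-SVP in the gas phase goes with the longer O3-C4 distance at the transition state.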